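`c1coc([C:6](c2ncco2)=[O+:7][O-:3])n1.[NH3:5]`

What changes in this step, and where do I begin reading it?

Begin at C6, which carries two rings of one kind and a double bond to O7, and at N5, the nitrogen of ammonia, which holds three hydrogens, H5 among them. The step as drawn is `c1coc([C:6](c2ncco2)=[O+:7][O-:3])n1.[NH3:5]>>c1coc([C:6](c2ncco2)([O:7][OH:3])[NH2:5])n1`. The step drawn here, read from left to right, is an addition of an N-H bond across a carbonyl oxide.

Take the left side slowly. Each ring holds five atoms: an oxygen and a nitrogen, both bonded to the ring carbon that carries the outward link, and two further carbons that close the ring. In the carbonyl oxide, O7 bears a formal plus charge and is bonded to O3, which bears a formal minus charge. Ammonia has no formal charge.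

The right side is one neutral molecule with no formal charges. C6-N5 is a new bond, and N5 is there an amino group with two hydrogens. N5-H5 breaks, H5 passes to O3, and O3-H5 forms, which gives a hydroperoxide group on C6. C6-O7 drops to a single bond. C6 then has four single bonds: to the two rings, to N5 and to O7.

The two levels differ in how the energy is computed, not in the structures: the geometries are those of B3LYP-D3(BJ)/def2-SVP; by reaction energy is meant the difference between the separate, relaxed molecules of the two sides; electronic energies in the gas phase are used throughout. This step's reaction energy reads -49.4 kcal/mol at B3LYP-D3(BJ)/def2-SVP and -42.1 kcal/mol at B3LYP-D3(BJ)/def2-TZVP: a shift of +7.3 kcal/mol. Within the class, over 41 counted steps, the same change of level shifts the reaction energy by +8.1 kcal/mol in the median, by +7.1 kcal/mol to +9.2 kcal/mol in eight of ten; this step is among those counted and lies inside that span. On a further step of the class, its reaction energy at B3LYP-D3(BJ)/def2-SVP plus 8.1 kcal/mol stands for the one at B3LYP-D3(BJ)/def2-TZVP, usually to within 1.1 kcal/mol (how far that span reaches from its median); the margin tells how well the one level can stand in for the other in this class, not how accurate either is. On this step: -49.4 kcal/mol plus 8.1 kcal/mol gives -41.3 kcal/mol, where B3LYP-D3(BJ)/def2-TZVP gives -42.1 kcal/mol; the difference, 0.8 kcal/mol, is inside the margin; without the median shift the two values lie 7.3 kcal/mol apart.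

How often such an estimate holds was counted on some computed cases of the class; for further cases it may hold less often.

B3LYP-D3(BJ)/def2-TZVP puts this step's reaction energy too high: on the same geometries ωB97M-V/def2-TZVP gives -56.3 kcal/mol.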